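Let us put on the board what the forecaster could see and what stayed hidden. Visible were the two drawn structures, the list of bonds that change, the level and the medium. Hidden was every number of the calculation. The reactant is `C=[CH:1][C@:7](C)(O)[N:8]=[C:3]=O` and the product is `C=[CH:1][C:3](=O)/[N:8]=[C:7](/C)O`.

We read the drawings ourselves. In the reactant the vinyl carbon C1 is bonded to C7, and C7 also carries a methyl group, a hydroxyl group and the nitrogen N8. N8 is doubly bonded to C3, the carbon of the isocyanate group. In the product C1 sits on C3 and is not bonded to C7. Between the two drawings C7-C1 breaks and C3-C1 forms. C3-N8 drops to a single bond, and C7-N8 rises to a double bond. The four atoms C1, C7, N8 and C3 make up the ring of the transition state.

Now the forecast. The forecaster reasoned that a vinyl shift around a four-membered ring has no good orbital arrangement, so the climb should be costly. It thought that the substituents would help in a polar sense. The forecaster pictured positive charge at C7 spread onto the hydroxyl oxygen and onto N8 as C7-C1 weakens. It reasoned that C3 would readily accept a vinyl carbon of partly negative character. The forecaster concluded that this polar help should bring the barrier below that of a purely pericyclic four-centre shift. It expected a product more stable than the reactant, and it judged that the transition state should be central. For the geometry it guessed that the breaking bond would be the longer of the two.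

We turn to the saddle point, geometry before anything else. The calculation gives 2.01 Å for C7-C1 and 1.79 Å for C3-C1 at the transition state. For what lies behind these distances we need a convention: charges are IAO charges and bond orders are Wiberg bond orders in the IAO basis, at B3LYP-D3(BJ)/def2-SVP on the data set's geometries. The calculation gives a C7-C1 bond order of 0.40 at the transition state and a C3-C1 bond order of 0.56. On how far each has come: C7-C1 has made 60% of its change in bond order, and C3-C1 has made 56% of its change in bond order. At the transition state, C7-C1 and C3-C1 are about equally far along. The two bonds to nitrogen show a C3-N8 bond order of 1.48 at the transition state and a C7-N8 bond order of 1.09. The polar picture asks about three carbons, and for the migrating one the calculation gives a charge of -0.28 e on C1. The two carbons on either side of it carry a charge of 0.46 e on C3 and a charge of 0.47 e on C7.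

Next we ask how high the saddle point stands, and for that we fix the terms: the level is B3LYP-D3/TZVP in the gas phase and the energies are given in electronic energy, unless something else is named; a barrier is counted from the reactant as the data set optimised it on its own. The saddle point and the energies, at B3LYP-D3/TZVP, come from the RGD1 data set, which assigned the saddle point to this reaction with a trained classifier and reports no path followed from it at a DFT level; ours, on the data set's geometries, are the bond orders and charges, at B3LYP-D3(BJ)/def2-SVP. The data set lists this step in the opposite direction: the side told here as the reactant is the one that it lists as the product, and the barrier told here is counted from the data set's own energies of the saddle point and of that side. The calculation gives a 68.5 kcal/mol barrier in electronic energy at B3LYP-D3/TZVP in the gas phase (above the reactant as the data set optimised it on its own). For the balance of the two sides it gives a -9.7 kcal/mol reaction energy in electronic energy at B3LYP-D3/TZVP in the gas phase (between the molecules of the two sides, each as the data set optimised it on its own). For the way back it gives a 78.2 kcal/mol reverse barrier in electronic energy at B3LYP-D3/TZVP in the gas phase (above the product as the data set optimised it on its own).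

That leaves the verdicts, item by item. On the barrier: the blind forecast of 38.0 kcal/mol for the barrier in electronic energy at B3LYP-D3/TZVP in the gas phase (above the reactant as the data set optimised it on its own) was 30.5 kcal/mol too low. On the look of the saddle point: the blind forecast that the transition state would be central holds: the saddle point is central. On the breaking bond: the blind forecast of 2.15 Å for C7-C1 at the transition state was 0.14 Å too long, which counts as a hit. On the forming bond: the forecast of 2.05 Å for C3-C1 was 0.26 Å too long.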